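In `C[C:5]([CH3:4])=[CH:6]/[C:8](C)=[N:1]/c1ccco1>>C[C:5](=[CH2:4])/[CH:6]=[C:8](/C)[NH:1]c1ccco1` the bonds to be made and broken are H4-N1, which forms, and H4-C4, which breaks. As drawn, from left to right, this step is a [1,5] sigmatropic shift of hydrogen from a methyl group, cis to the imine carbon and facing the lone pair of nitrogen, to the nitrogen of a 1-azadiene, giving a dienamine. The reactant is a neutral imine: N1 is doubly bonded to C8, and its one further substituent is a furan ring, attached through the ring carbon next to the ring oxygen. N1 carries no hydrogen. C8 bears a methyl group and is joined by a single bond to C6, a carbon with one hydrogen. C6 is doubly bonded to C5, which carries two methyl groups: C4, with three hydrogens, H4 among them, and a second, unlabelled one. The chain from C4 through C5, C6 and C8 to N1 spans five heavy atoms, and H4 is bonded at its C4 end. Along that chain the drawn bonds change as well: C4-C5 rises to a double bond, C5-C6 drops to a single bond, C6-C8 rises to a double bond, and C8-N1 drops to a single bond. The product is a neutral dienamine: C4 is now a methylene end with two hydrogens, and N1 bears the former H4, C8 and the furan ring through three single bonds. Measured from the reactant at its lowest located minimum, the two barriers share one level, B3LYP-D3(BJ)/def2-SVP, which also gave geometries and harmonic frequencies; the gas counts as ideal, 1 atm, 298.15 K; in this class one molecule passes through the saddle point. Zero-point energy, thermal enthalpy and entropy all change on the way up; the first two changes, and minus the temperature times the third, make the electronic barrier a free energy of activation. A barrier of 24.9 kcal/mol in free energy stands beside this step's electronic barrier of 27.2 kcal/mol: the correction is -2.3 kcal/mol. Counted over 193 of the class's steps, the correction has a median of -1.8 kcal/mol; the middle four fifths reach from -2.2 kcal/mol to -1.2 kcal/mol; the step told here lies under that range. With 1.8 kcal/mol taken off, the electronic barrier met the barrier in free energy within 0.6 kcal/mol in at least four of five counted steps; the same serves for a further step of the class. 27.2 kcal/mol less 1.8 kcal/mol leaves 25.4 kcal/mol; computed: 24.9 kcal/mol; the gap, 0.5 kcal/mol, lies inside the margin; the margin is the longer of that range's two sides from the median, so a step beyond the end nearer the median can still lie inside it.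

How often such an estimate holds was counted on some computed cases of the class; for further cases it may hold less often.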